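The forecaster began from the drawn reaction: `N(C1CCN(C(Cn2c3c(cc2)ccnc3)=O)CC1)C(C(C)(C)[NH2+:10][C@:4]([O-:5])(OC(C)(C)C)Oc1ccccc1)=O.c1cc[nH:7][c:3](c1)=[O:9]>>C(O[C@@:4](Oc1ccccc1)([OH:5])[NH:10]C(C)(C)C(NC1CCN(C(=O)Cn2c3c(ccnc3)cc2)CC1)=O)(C)(C)C.c1[c:3]([OH:9])[n:7]ccc1`. The forecaster pictured the pyridone as a two-handed shuttle across the substrate.

In the substrate, C4 carries O5, which bears the negative charge, and N10, which bears the positive charge and holds H10. The same carbon also carries a tert-butoxy oxygen and a phenoxy oxygen. In the pyridone, N7 holds H7 and C3 carries O9. On the product side the former H7 sits on O5 and the former H10 sits on O9: O5-H7 and H10-O9 form, and N10-H10 and N7-H7 break. The change drawn is a proton relay via 2-pyridone which converts a zwitterionic tetrahedral adduct into the neutral one.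

The forecaster argued that the separated charges on N10 and O5 would be very poorly stabilised in the gas phase. It reasoned that neutralising them should release a great deal of energy. The forecaster expected the pyridone to pay only a modest price for becoming its hydroxy tautomer. It concluded that so strongly downhill a step should have a low barrier. The forecaster judged that the phenoxy and tert-butoxy oxygens would reduce the basicity of O5 only slightly. It thought that little heavy-atom reorganisation would be needed. The forecaster expected thermal and zero-point corrections to shrink the barrier further, because the stretching modes of the moving protons should be lost at the saddle point.

For the geometry, the forecaster reasoned that the alkoxide oxygen O5 would pull hardest on H7. It judged N7 to be a weaker holder of its proton in this pairing. N7-H7 should therefore be clearly stretched at the transition state. N10-H10 should be only moderately stretched, because O9 should become a good base only once N7 has lost its proton.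

OrbMol v2 (a neural network potential) produced both energies and geometries. The zero is the minimum on the reactant side, in gas-phase free energy (low modes treated after Grimme, at 298 K and 1 atm); at the start of the path the molecules lie together as a single complex. The calculation arrives at a 2.1 kcal/mol barrier. The blind forecast of 3.0 kcal/mol for the barrier was 0.9 kcal/mol too high. Next comes a -2.9 kcal/mol reaction energy between the path's two minima, where the products remain together as one complex. At this level, and between these two minima, the step is less downhill than the forecaster expected. The start is one located arrangement of the partners, in one conformer, which need not be the lowest.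

The saddle point itself is the next question, beginning with the two bonds that form. Of these, H10-O9 in the transition state, 1.30 Å, is longer than O5-H7, 1.20 Å. The products have O5-H7 of length 0.99 Å at the product end of the path and an H10-O9 distance of 1.00 Å at the end of the path. The Wiberg bond orders were computed with GFN2-xTB. For the two bonds that form, the saddle point shows a bond order of 0.44 for O5-H7 in the transition state and a bond order of 0.34 for H10-O9. For the two bonds that break, the same structure shows a bond order of 0.53 for N10-H10 and a bond order of 0.42 for N7-H7. Among the carbon-oxygen bonds, the computed structure has a bond order of 1.13 for C4-O5 and a bond order of 1.34 for O9-C3.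

Now the lengths of the bonds that break. The substrate offers an N10-H10 distance of 1.05 Å at the reactant end of the path, set beside N10-H10 measuring 1.20 Å in the transition state. The guess of 1.14 Å for N10-H10 proved 0.06 Å too short. The pyridone offers an N7-H7 distance of 1.05 Å at the reactant end of the path, set beside N7-H7 measuring 1.29 Å in the transition state. The forecast of 1.25 Å for N7-H7 came out 0.04 Å too short. The potential was built to copy ωB97M-V with def2-TZVPD. One shift fitted to DFT on steps of this kind lowered the energy of the saddle point by three tenths of a kcal/mol.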